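`CCOC(=O)[C:9]1=[CH:8][C@H:6]2CC[C@@H:1]1[C:7]2=[O:5]`

C6-C7 and C1-C7 are the bonds to watch in `CCOC(=O)[C:9]1=[CH:8][C@H:6]2CC[C@@H:1]1[C:7]2=[O:5]>>CCOC(=O)[C:9]1=[CH:1]CC[CH:6]=[CH:8]1.[C-:7]#[O+:5]`. As drawn, from left to right, this step is a cheletropic loss of carbon monoxide from a cyclic ketone to a diene.

What stands on the left? A single molecule, a bicyclic ketone that is also an ethyl ester. Its six-membered carbon ring holds C1, C9, C8 and C6, with a double bond between C8 and C9. The carbonyl carbon C7, double-bonded to O5, bridges C1 and C6 across that ring.

What stands on the right? Two molecules. One is the ethyl ester of a six-membered carbon ring that has lost its bridge and now carries a diene. The other is carbon monoxide, made of C7 and O5, with a formal negative charge on C7 and a formal positive charge on O5.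

Which bonds are gone, and which are new? C6-C7 and C1-C7 break. No bond forms between two atoms that were unbonded on the left. C6-C8 rises to a double bond, and C9-C1 rises to a double bond. C8-C9 drops to a single bond. C7-O5 rises to a triple bond.

What sits at the reacting atoms? C1 and C6 each carry one hydrogen and are stereocentres as drawn on the left; neither is a stereocentre on the right. The diene runs C1, C9, C8, C6, and the ester group stands on its inner carbon C9.

Everything here is at B3LYP-D3(BJ)/def2-SVP in the gas phase, the geometries and harmonic frequencies too; in this class one molecule becomes two; both reaction energies are taken between the separate, relaxed molecules of the two sides, the reactant side's energy being taken off the product side's; free energies are for ideal gases at 298.15 K, each species at 1 atm. The correction of this step is -14.7 kcal/mol: its reaction energy is 9.5 kcal/mol in electronic energy and -5.2 kcal/mol in free energy. One molecule ends as two, so vibration has turned into free motion: the entropy term alone comes to -12.2 kcal/mol; the rest of the correction, -2.5 kcal/mol, is zero-point energy and thermal enthalpy. Over 8,144 computed steps of every class in which one molecule becomes two (up to 24 non-hydrogen atoms), the correction has a median of -15.1 kcal/mol, and four in five lie between -17.1 kcal/mol and -13.3 kcal/mol; for a step whose class is not counted, that gives: electronic reaction energy less 15.1 kcal/mol, margin 2.0 kcal/mol. That margin comes from the steps counted, most of which lose a small molecule, and does not hold for every class: many steps that split a molecule take off about 18 kcal/mol. -14.8 kcal/mol is the median correction of 454 counted steps of this one class; four in five of them lie from -15.3 kcal/mol to -14.1 kcal/mol; this step lies inside that range. To estimate the reaction energy in free energy of a further step of this class, take 14.8 kcal/mol off its electronic reaction energy and allow 0.7 kcal/mol (how far that range reaches from its median); the margins told here describe the correction's spread, not the reaction energy's accuracy. For this step the coarser estimate is -5.6 kcal/mol, the computed value -5.2 kcal/mol: 0.4 kcal/mol away, inside the coarser rule's margin of 2.0 kcal/mol. Worked with the class's median, 9.5 kcal/mol less 14.8 kcal/mol comes to -5.3 kcal/mol, 0.1 kcal/mol from the computed -5.2 kcal/mol, inside the class's margin of 0.7 kcal/mol; the nearer estimate is the class's.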